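`N#CC[C:4](=[O:3])[CH:6]=[C:5]=[O:2].C[CH:9]=[O:10]`

We keep one position in play on the board, the group on C4, and we try five groups there: cyanomethyl, trimethylsilyl, bromo, fluoro and pentafluorophenyl. Everything else stays the same from member to member. Let us write the cyanomethyl case out in full, `N#CC[C:4](=[O:3])[CH:6]=[C:5]=[O:2].C[CH:9]=[O:10]>>C[C@H:9]1[O:3][C:4](CC#N)=[CH:6][C:5](=[O:2])[O:10]1`, with its labels in place, and use it as our model.

The molecule that carries the group is `N#CC[C:4](=[O:3])[CH:6]=[C:5]=[O:2]`. C4 bears the group and O3, and C6 joins C4 to the ketene carbon C5, which holds O2. The other molecule is `C[CH:9]=[O:10]`, with its carbon C9 and its oxygen O10. Two bonds form, O3-C9 and C5-O10, and no bond breaks as drawn. We also have to redraw what lies between them: C4-C6 rises to a double bond, while O3-C4, C6-C5 and C9-O10 each drop to a single bond. The product, `C[C@@H:9]1[O:10][C:5](=[O:2])[CH:6]=[C:4](CC#N)[O:3]1`, is a six-membered ring with two oxygens in it. Walking round that ring we meet C9, O3, C4, C6, C5 and O10, and then C9 again. The group stays on C4 and ends up on the ring, at one end of the new double bond.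

Now let us look at what changes, and group the members by the atom bonded to C4. In `N#CC[C:4](=[O:3])[CH:6]=[C:5]=[O:2]` and `[O:2]=[C:5]=[CH:6][C:4](=[O:3])c1c(F)c(F)c(F)c(F)c1F` that atom is carbon: a methylene carbon carrying the cyano group in one, a ring carbon of the fluorinated ring in the other. In `C[Si](C)(C)[C:4](=[O:3])[CH:6]=[C:5]=[O:2]` it is silicon, with three methyl groups on it. In `[O:2]=[C:5]=[CH:6][C:4](=[O:3])Br` and `[O:2]=[C:5]=[CH:6][C:4](=[O:3])F` it is a halogen, bromine in one and fluorine in the other, with nothing else attached. Whatever the element, that atom sits one bond from C4, two bonds from O3 and from C6, and three bonds from C5. None of the five groups stands on an atom of a forming bond.

Three things are open. How high is the barrier in each member? What else changes from member to member along with that barrier? And what do the two new bonds look like at the transition state?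

We settle our convention now: unless something else is named, an energy here is an electronic energy at ωB97M-V/def2-TZVP on geometries from B3LYP-D3(BJ)/def2-SVP in the gas phase, and a barrier is counted from the separated molecules. We begin with the cyanomethyl and trimethylsilyl groups, where the barrier in electronic energy above the separated molecules at ωB97M-V/def2-TZVP//B3LYP-D3(BJ)/def2-SVP in the gas phase for the cyanomethyl member, 2.1 kcal/mol, and that for the trimethylsilyl member, 1.4 kcal/mol, are about the same. The two halogens come next, and the barrier in electronic energy above the separated molecules at ωB97M-V/def2-TZVP//B3LYP-D3(BJ)/def2-SVP in the gas phase for the bromo member, 3.1 kcal/mol, and that for the fluoro member, 2.6 kcal/mol, are about the same. The remaining group carries a barrier of 1.3 kcal/mol in electronic energy above the separated molecules at ωB97M-V/def2-TZVP//B3LYP-D3(BJ)/def2-SVP in the gas phase for the pentafluorophenyl member. Across all five, the calculation finds a range of 1.8 kcal/mol between the lowest and the highest value of the barrier in electronic energy above the separated molecules at ωB97M-V/def2-TZVP//B3LYP-D3(BJ)/def2-SVP in the gas phase in the series.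

Which other quantity changes along with these barriers? We try one at a time, and the reaction energy goes on the board now. In rising order of the reaction energy in electronic energy between the separate, relaxed molecules of the two sides at ωB97M-V/def2-TZVP//B3LYP-D3(BJ)/def2-SVP in the gas phase: the trimethylsilyl member, -37.1 kcal/mol; the pentafluorophenyl member, -32.3 kcal/mol; the cyanomethyl member, -31.0 kcal/mol; the bromo member, -22.8 kcal/mol; the fluoro member, -20.1 kcal/mol.

Does the reaction energy go along with the barrier here?

Among the five members, in every pair that differs in both, the lower barrier in electronic energy above the separated molecules at ωB97M-V/def2-TZVP//B3LYP-D3(BJ)/def2-SVP in the gas phase goes with the lower reaction energy between the separate, relaxed molecules of the two sides.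

We turn to the transition state and to the two new bonds. To compare them we want a bond order for each, and the bond orders are of Wiberg's kind, in the IAO basis, at B3LYP-D3(BJ)/def2-SVP. Where does the saddle point stand on the way from the separated molecules to the ring? The transition state is early in all five members.

How much of their change in bond order have O3-C9 and C5-O10 made? The two forming bonds have made 17% of their change in bond order on average at the transition state of the cyanomethyl member, and the two forming bonds have made 14% of their change in bond order on average at the transition state of the trimethylsilyl member. With a halogen on C4, the two forming bonds have made 28% of their change in bond order on average at the transition state of the bromo member, and the two forming bonds have made 29% of their change in bond order on average at the transition state of the fluoro member. With the fluorinated ring on C4, the two forming bonds have made 15% of their change in bond order on average at the transition state of the pentafluorophenyl member.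

Does that mean share go along with the barrier?

Among the five members, in every pair that differs in both, the lower barrier in electronic energy above the separated molecules at ωB97M-V/def2-TZVP//B3LYP-D3(BJ)/def2-SVP in the gas phase goes with the smaller mean share of their change in bond order that the two forming bonds have made at the transition state.

We now take C5-O10 on its own. The optimised structures have it that C5-O10 has covered 24% of the way to its product bond order at the transition state of the cyanomethyl member, and C5-O10 has covered 16% of the way to its product bond order at the transition state of the trimethylsilyl member. For the halogens, C5-O10 has covered 41% of the way to its product bond order at the transition state of the bromo member, and C5-O10 has covered 41% of the way to its product bond order at the transition state of the fluoro member. We add the fifth group: C5-O10 has covered 21% of the way to its product bond order at the transition state of the pentafluorophenyl member.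

Does the share of C5-O10 go along with the barrier?

Among the five members, in every pair that differs in both, the lower barrier in electronic energy above the separated molecules at ωB97M-V/def2-TZVP//B3LYP-D3(BJ)/def2-SVP in the gas phase goes with the smaller share of its change in bond order that C5-O10 has made at the transition state.

We move to O3-C9. In the calculation, O3-C9 has covered 11% of the way to its product bond order at the transition state of the cyanomethyl member, and O3-C9 has covered 12% of the way to its product bond order at the transition state of the trimethylsilyl member. On the halogen side, O3-C9 has covered 15% of the way to its product bond order at the transition state of the bromo member, and O3-C9 has covered 17% of the way to its product bond order at the transition state of the fluoro member. With the fluorinated ring, O3-C9 has covered 8% of the way to its product bond order at the transition state of the pentafluorophenyl member.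

Let us set the two bonds of each halogen member side by side: at the transition state of the bromo member, C5-O10 is further along than O3-C9, and at the transition state of the fluoro member, O3-C9 is less advanced than C5-O10.

How evenly do the two bonds change in each member? We write up a synchronicity of 0.62 at the transition state of the cyanomethyl member and a synchronicity of 0.85 at the transition state of the trimethylsilyl member. For the remaining three groups we write up a synchronicity of 0.55 at the transition state of the bromo member, a synchronicity of 0.59 at the transition state of the fluoro member and a synchronicity of 0.57 at the transition state of the pentafluorophenyl member.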